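`COC(=O)[N-:5]/[N+:2](C)=[N:7]/C.N#CC[CH:1]=[CH2:6]`

Start with what sits on the three nitrogens of the chain. N5 carries the methoxycarbonyl group and a formal negative charge, N2 in the middle carries a methyl group and a formal positive charge, and N7 at the other end carries the second methyl group and is drawn double-bonded to N2. The other partner is a plain terminal alkene: C6 is a bare methylene end, and C1 carries one hydrogen and a cyanomethyl group, with a methylene between the cyano group and C1. The reaction as drawn is `COC(=O)[N-:5]/[N+:2](C)=[N:7]/C.N#CC[CH:1]=[CH2:6]>>COC(=O)[N:5]1[N:2](C)[N:7](C)[CH2:6][C@H:1]1CC#N`.

Reading across the arrow, the two ends of the nitrogen chain each take one carbon of the alkene. N7 bonds to the methylene end C6. N5, the nitrogen with the methoxycarbonyl group, bonds to C1, the carbon with the cyanomethyl group. The product is a saturated five-membered ring of three nitrogens and two carbons. The formal charges are gone from the drawing: each of the three nitrogens is neutral, with three single bonds. The methoxycarbonyl nitrogen and the cyanomethyl carbon end up side by side in the ring. C1 now carries four different groups, and the product is drawn with a single configuration there. The cyano group, the methoxycarbonyl group and both methyl groups come through untouched. The transition state on this path has the endo shape. What does it cost to get from the two partners to that ring?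

Each number in a solvent rests on single points at the gas-phase geometries, in electronic energy at B3LYP-D3(BJ)/def2-SVP, and is set against the gas phase; the barrier is counted from the complex of the two partners; up to 0.5 kcal/mol counts as about the same. The calculation gives this step a barrier of 15.1 kcal/mol in the gas phase. In the conductor-like model acetonitrile raises the barrier by 0.6 kcal/mol and toluene raises it by 0.3 kcal/mol: the second counts as about the same as in the gas phase. In SMD acetonitrile raises the barrier by 0.4 kcal/mol and toluene lowers it by 0.1 kcal/mol: both count as about the same as in the gas phase. Which of the two continuum models is used, the conductor-like one or SMD, moves the barrier by no more than 0.5 kcal/mol for either solvent. Charges are IAO charges. The labelled atoms are N5, N2 and N7 of the nitrogen chain and C1 and C6 of the alkene: N7-C6 and N5-C1 form, while N7-N2 and C6-C1 each drop to a single bond. The labelled atoms bear 0.31 e less charge, whatever its sign, at the transition state than at the reactant end of the path. Of every 100 steps computed alike whose labelled atoms bear over 0.10 e less charge, signs aside, at the transition state, acetonitrile in the conductor-like model lowers the barrier in 31, leaves it about the same in 35 and raises it in 34: this step is one of the 34 with the higher barrier; in SMD acetonitrile leaves this step's barrier about the same.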